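`CC/[CH:3]=[N+:1](/C)[CH2-:4].CS[C:9]#[CH:5]`

C3-C5 and C4-C9 are the two bonds to be made in `CC/[CH:3]=[N+:1](/C)[CH2-:4].CS[C:9]#[CH:5]>>CC[C@@H:3]1[N:1](C)[CH2:4][C:9](SC)=[CH:5]1`. As drawn, from left to right, this step is a 1,3-dipolar cycloaddition of an azomethine ylide to an alkyne.

What does each partner bring? The ylide offers a chain of three atoms: C3, N1 and C4. C3 carries an ethyl group and a hydrogen and is joined by a double bond to N1, which bears a methyl group and the formal positive charge. C4 is a methylene end with the formal negative charge. The alkyne offers two carbons: C5 carries a hydrogen, and C9 carries a methylthio group.

Which bonds are lost? No pair of atoms comes apart. C3-N1 drops to a single bond, and C5-C9, triple in the alkyne, is double in the product.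

What stands on the product side? One neutral molecule, a dihydropyrrole, with a five-membered ring of N1, C3, C5, C9 and C4. N1 is an amine nitrogen with no formal charge, and C4 has none either. C3 is now a stereocentre bearing the ethyl group and a hydrogen. The ring double bond runs from C5, with its hydrogen, to C9, with its methylthio group.

Electronic energies in the gas phase are used throughout; the two levels differ in how the energy is computed, not in the structures: the geometries are those of B3LYP-D3(BJ)/def2-SVP; a reaction energy is the difference between the separate, relaxed molecules of the two sides. The reaction energy of this step is -82.8 kcal/mol at M06-2X/def2-TZVP, -87.5 kcal/mol at ωB97M-V/def2-TZVP; the shift is -4.7 kcal/mol. In this class, with 482 steps counted, the shift has a median of -5.5 kcal/mol, eight of ten from -6.7 kcal/mol to -4.3 kcal/mol; this step, one of those counted, lies inside that span. With a further step of this class in hand, the reaction energy at ωB97M-V/def2-TZVP is estimated as the one at M06-2X/def2-TZVP less 5.5 kcal/mol; 1.2 kcal/mol is the margin (how far that span reaches from its median); the margin tells how well the one level can stand in for the other in this class, not how accurate either is. On this step: -82.8 kcal/mol less 5.5 kcal/mol gives -88.3 kcal/mol, where ωB97M-V/def2-TZVP gives -87.5 kcal/mol; the difference, 0.8 kcal/mol, is inside the margin.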